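What does it take to slide an isopropyl group from a carbonyl carbon onto the carbon next door and close a three-membered ring in the same step?

The reactant is `C/[C:2](=[N:9]\N)[C:3](=O)[CH:7](C)C`. The ketone carbon C3 carries its oxygen, the isopropyl carbon C7 and the hydrazone carbon C2. C2 in turn bears a methyl group and is doubly bonded to N9, which holds an amino group. The product is `C[C:2]1([CH:7](C)C)[N:9](N)[C:3]1=O`, a three-membered ring made of C2, N9 and C3, with the carbonyl oxygen kept on C3.

Setting the two drawings side by side gives the list of changes. C7-C3 breaks. C7-C2 forms, so the isopropyl group sits on the neighbouring carbon in the product. C3-N9 forms and closes the ring. C2-N9 drops to a single bond. The four reacting atoms C7, C2, N9 and C3 make a ring of four at the saddle point.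

How far apart are these atoms at the saddle point? The calculation gives lengths of 2.08 Å for C7-C2 and 2.29 Å for C3-N9 and 2.30 Å for C7-C3 at the transition state.

Distances alone do not say how much bonding is there, and for that I turn to bond orders; the charges are IAO charges and the bond orders are of Wiberg's kind, in the IAO basis, at B3LYP-D3(BJ)/def2-SVP on the data set's geometries. How is the isopropyl carbon held between its old and its new partner? The calculation gives a C7-C3 bond order of 0.28 at the transition state and a C7-C2 bond order of 0.36. On these two bonds, at the transition state, C7-C2 is less advanced than C7-C3. And the ring closure? Here the bond order of C3-N9 at the transition state, 0.16, is smaller than that of C7-C2, 0.36. In shares of the whole change, C7-C3 stands at 71% of its change in bond order at the transition state, while C3-N9 stands at 12% of its change in bond order. What has become of the double bond to nitrogen? The calculation finds a C2-N9 bond order of 1.39. Does the picture look like the reactant or like the product? On average the three forming and breaking bonds have made 40% of their change in bond order on average at the transition state, and the saddle point is early.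

Now to the cost of the step. For what comes next, energies are given in electronic energy at B3LYP-D3/TZVP in the gas phase, unless something else is named, and a barrier is counted from the reactant as the data set optimised it on its own. The energies are the RGD1 data set's own, at B3LYP-D3/TZVP; the set assigned the saddle point to this reaction with a trained classifier and reports no path followed from it at a DFT level; bond orders and charges are ours, at B3LYP-D3(BJ)/def2-SVP on the data set's geometries. How high is the climb? The calculation gives a barrier in electronic energy at B3LYP-D3/TZVP in the gas phase (above the reactant as the data set optimised it on its own) that comes to 88.5 kcal/mol. How do the open hydrazone and the small ring compare? The calculation gives a reaction energy in electronic energy at B3LYP-D3/TZVP in the gas phase (between the molecules of the two sides, each as the data set optimised it on its own) that comes to 30.6 kcal/mol. And the way back, opening the ring again? For that the calculation gives a 57.9 kcal/mol reverse barrier in electronic energy at B3LYP-D3/TZVP in the gas phase (above the product as the data set optimised it on its own).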